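Which bonds have to be made and broken in the step `O=C1CC[N+:8](=[CH2:4])[N-:6]1.COC(=O)C[C:9]#[CH:5]>>COC(=O)C[C:9]1=[CH:5][N:6]2C(=O)CC[N:8]2[CH2:4]1`?

As drawn, from left to right, this step is a 1,3-dipolar cycloaddition of an azomethine imine to an alkyne.

Two bonds form, C4-C9 and N6-C5, and no pair of bonded atoms separates completely. C4-N8, a double bond on the left, drops to a single bond. C9-C5, a triple bond on the left, becomes a double bond. The left side holds two molecules. One is the azomethine imine, built on a five-membered ring of two adjacent nitrogens, a carbonyl carbon and two methylene carbons. Its positive formal charge stands on N8, which carries the exocyclic methylene carbon C4. Its negative formal charge stands on N6, which carries the ring carbonyl group. The other molecule is an alkyne with a methyl ester group: C5 is the terminal carbon with its one hydrogen, and C9 bears a methylene group that links it to the ester. The new bonds join C4 to the substituted alkyne carbon C9 and N6 to the terminal carbon C5. The right side holds one molecule, with two five-membered rings that share a nitrogen-nitrogen bond. The new ring closes through N8, C4, C9, C5 and N6, and the formal charges on N8 and N6 are gone.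

Throughout this class two molecules become one; the level is B3LYP-D3(BJ)/def2-SVP in the gas phase, for geometries and harmonic frequencies too; each reaction energy is the difference between the separate, relaxed molecules of the two sides: what the product side has, less what the reactant side has. A correction of +4.7 kcal/mol leads from this step's reaction energy of -63.0 kcal/mol in electronic energy to -58.3 kcal/mol with zero-point energy. Every vibration keeps some energy even at absolute zero, its zero-point energy; one molecule made from two has more vibrations than the two had together. For the 22,029 computed steps of whatever class in which two molecules become one, the largest with 28 non-hydrogen atoms, +4.5 kcal/mol is the median correction, and from +3.4 kcal/mol to +5.6 kcal/mol lie four in five; without a class to go by, the estimate is the electronic reaction energy plus 4.5 kcal/mol, give or take 1.1 kcal/mol. That margin comes from the classes counted, most of them cycloadditions, and holds less often outside them. +4.4 kcal/mol is the median correction of 137 counted steps of this one class; four in five of them lie from +4.0 kcal/mol to +4.7 kcal/mol; this step lies at the upper end of that range. The finer rule puts the reaction energy with zero-point energy of a further step of the class at its electronic reaction energy plus 4.4 kcal/mol, margin 0.4 kcal/mol (how far that range reaches from its median); the margins told here describe the correction's spread, not the reaction energy's accuracy. Here the rule by the count of molecules yields -58.5 kcal/mol and the calculation -58.3 kcal/mol: a gap of 0.2 kcal/mol, inside that rule's margin of 1.1 kcal/mol. The class's rule on this step: -63.0 kcal/mol plus 4.4 kcal/mol gives -58.6 kcal/mol, 0.3 kcal/mol from the computed -58.3 kcal/mol, inside the class's margin of 0.4 kcal/mol; the nearer estimate is the coarser one.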